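`CCOC(=O)/[CH:9]=[CH:4]/[O:3][CH2:6][C:1]#[CH:7]>>CCOC(=O)[C@H:9]([CH:7]=[C:1]=[CH2:6])[CH:4]=[O:3]`

`Fc1c(F)c(F)c(/[CH:9]=[CH:4]/[O:3][CH2:6][C:1]#[CH:7])c(F)c1F>>Fc1c(F)c(F)c([C@@H:9]([CH:7]=[C:1]=[CH2:6])[CH:4]=[O:3])c(F)c1F`

Each of the two reactions drawn here, read from left to right, is a propargyl Claisen-type [3,3]-sigmatropic rearrangement to an allene.

Common to both reactants is a chain of six atoms, C9, C4, O3, C6, C1 and C7, in that sequence. C9 and C4 are the two carbons of a double bond, and C4 carries the ether oxygen O3. O3 is joined to the methylene carbon C6, which carries a terminal alkyne: C1 is bound to C6, and C7, at the open end of the chain, bears a hydrogen. In both reactions C9-C7 forms and O3-C6 breaks, and at the transition state the reacting atoms form a ring of six atoms. Along the same chain, C4-O3 rises to a double bond, C6-C1 rises to a double bond, C9-C4 drops to a single bond, and C1-C7, a triple bond in the reactant, drops to a double bond. The one group that is changed stands on C9, an atom that gains a bond. In the ethoxycarbonyl member C9 carries an ester group through its carbonyl carbon, with an ethyl group on the ester oxygen; in the pentafluorophenyl member C9 carries a benzene ring through one ring carbon, with fluorine on each of the other five. Each product is both an aldehyde and an allene: C4 and O3 make up the formyl group, and C6, C1 and C7 make up the allene, with C6 as its methylene end. The two units meet at C9, a stereocentre that also holds one hydrogen and the changed group.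

No lower barrier is named where the two lie within 1.0 kcal/mol; either member's barrier starts from the reactant at its lowest located minimum; no structure is optimised anew for the other kind of energy: geometries and harmonic frequencies are those of B3LYP-D3(BJ)/def2-SVP; every barrier below is computed at B3LYP-D3(BJ)/def2-SVP in the gas phase; for the free energies every molecule counts as an ideal gas at 1 atm and 298.15 K.

In electronic energy one finds a barrier of 30.2 kcal/mol for the ethoxycarbonyl member and of 28.7 kcal/mol for the pentafluorophenyl member; the pentafluorophenyl member's is the lower by 1.5 kcal/mol.

The ethoxycarbonyl member comes to a barrier of 28.4 kcal/mol in free energy, the pentafluorophenyl member to one of 27.1 kcal/mol; between the two lies a gap of 1.3 kcal/mol, the pentafluorophenyl member being the lower.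

The change from electronic energy to free energy moves the ethoxycarbonyl member's barrier by -1.8 kcal/mol and the pentafluorophenyl member's by -1.6 kcal/mol; the gap between the two, counted as the pentafluorophenyl member's barrier less the ethoxycarbonyl member's, changes from -1.5 kcal/mol to -1.3 kcal/mol, by 0.2 kcal/mol.

Over 79 counted pairs, made of 54 reactions of this class, the sizes of the moves have these medians: 1.0 kcal/mol for a barrier, 0.5 kcal/mol for a gap; for eight of ten gaps the move is 1.0 kcal/mol or less; the order that is called in electronic energy, in 64 pairs, stands in free energy in 62, is turned round in none and is too close to call in 2; the count holds this pair too.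

Where a further pair of the class comes in, the estimate of the gap in free energy is the gap in electronic energy, to within 1.0 kcal/mol in eight cases of ten; a single barrier is another matter: its median move, 1.0 kcal/mol, is at least twice the gap's, 0.5 kcal/mol; none of these numbers says how accurate the harmonic treatment is.

With 0.2 kcal/mol, the move of this pair's gap lies within the 1.0 kcal/mol that eight of ten keep; the pair's order holds: the pentafluorophenyl member has the lower barrier in electronic energy and in free energy.

How often such an estimate holds was counted on some computed cases of the class; for further cases it may hold less often.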